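Drawn as `C#C[C@H:5]1[CH:9]=[CH:4][CH2:1]1>>C#C/[CH:5]=[CH:9]\[CH:4]=[CH2:1]`, the reactant carries one substituent on its ring, an ethynyl group, and that group sits on C5. C5 holds one hydrogen besides and is the one stereocentre of the reactant. Its ring neighbours are C9 and C1. C1 is a methylene carbon with two hydrogens and no other group. C9 and C4, the two carbons of the ring double bond, hold one hydrogen each. So one reacting atom bears the alkyne, and the other three bear only hydrogen.

The step drawn here, read from left to right, is an electrocyclic ring opening of a cyclobutene.

What is the reactant, counted atom by atom? Its ring has four members, all of them carbon, and the two carbons of the ethynyl group stand outside it. That gives six carbons and six hydrogens.

What is the product? It is an open chain of the same six carbons and six hydrogens, so the two structures are isomers. Read from the alkyne end, the chain runs through the triple bond and on to C5, C9, C4 and C1. A double bond joins C5 and C9, a single bond joins C9 and C4, and a double bond joins C4 and C1. C1 is now a methylene end, and the stereocentre at C5 is gone.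

Which bonds change? C5-C1 breaks. C5-C9 rises to a double bond. C4-C1 rises to a double bond. C9-C4 drops to a single bond. One bond breaks, none forms, and three change their order.

What stays as it was? The triple bond is drawn the same on both sides, and the ethynyl group stays on C5. In the product, double and triple bonds alternate with single bonds along the whole chain, and C5 and C1, the two atoms of the broken bond, stand at opposite ends of the four-carbon stretch.

How far has C5-C1 come at the saddle point, and where does this step stand among the steps of its class?

Counted from the minimum at the reactant end of the path, the energies are electronic, at B3LYP-D3(BJ)/def2-SVP in the gas phase; how far a bond has come is measured by the share made of its change in Wiberg bond order from end to end of the path.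

This step's barrier is 35.3 kcal/mol and its reaction energy -14.2 kcal/mol.

The saddle point has C5-C1 at 2.19 Å (bond order 0.56).

47%: so far the breaking bond has come at the saddle point; over 210 steps of the class, computed alike, the median is 45%, and the middle eight tenths run from 41% to 49%: this step lies inside that span.

These steps split at their median reaction energy, -9.5 kcal/mol: the more downhill half has its saddle points at a median of 46%, the other half at 43%: 3 points apart, the more downhill half the further along, but step by step no tie bears it out (a correlation of +0.08 between reaction energy and progress): in this class the two halves do not part clearly; this step is of the more downhill half.

Taken class by class, 87 classes computed alike: the classes' saddle points lie at a median of 27% in the third with the most downhill median reaction energies (-107.9 kcal/mol to -31.5 kcal/mol), 39% in the middle third, 51% in the third at the uphill end (-9.5 kcal/mol to +39.7 kcal/mol); this step's class, at -9.5 kcal/mol, belongs to the last third; for related steps textbooks know this direction, the more downhill the earlier the saddle point, as the Hammond postulate; inside this step's own class, as said, the halves do not show it.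

In this step's class the bonds have come within 4 points of the class's median in eight of ten or more of the steps: so much to allow for on a next step of the class.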